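`C[S@@:3](=[O:7])[C:8](C)(C)[CH2:6]C1OCCO1`

Let us start with the drawing, and please read it with me atom by atom. S3 carries a methyl group, it holds O7 by a double bond, and its third neighbour is C8. C8 bears two methyl groups of its own and is joined to C6. C6 is a methylene carbon: it holds H6, and it also carries a ring with two oxygen atoms. Here is the reaction as drawn: `C[S@@:3](=[O:7])[C:8](C)(C)[CH2:6]C1OCCO1>>C[S:3][OH:7].C[C:8](C)=[CH:6]C1OCCO1`.

The step drawn here, read from left to right, is a sulfoxide syn elimination.

Now compare the two sides and make your list of changes. H6 sits on C6 on the left and on O7 on the right, so H6-O7 forms and H6-C6 breaks. C8-S3 breaks as well. C6-C8 rises to a double bond and S3-O7 drops to a single bond, as the right-hand side shows. You can count it off: one bond forms and two bonds break, and one molecule gives two. One product holds S3 with its methyl group, O7 and H6. The other keeps the ring on C6 and the two methyl groups on C8.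

You need two conventions for the numbers. Take the setting, unless another is named: electronic energy, B3LYP-D3(BJ)/def2-SVP, the gas phase, with a barrier measured from the minimum at the reactant end of the path as our frame of reference. Also, the charges are IAO charges and the bond orders are of Wiberg's kind, in the IAO basis.

Now walk along the path with your eyes on H6, held between C6 and O7, and on S3. 50% of the way along the stretch of the path in which the bonds change, the electronic energy at B3LYP-D3(BJ)/def2-SVP in the gas phase lies 18.4 kcal/mol above the minimum at the reactant end of the path; H6-O7 measures 1.37 Å (bond order 0.32), H6-C6 measures 1.24 Å (0.57), C8-S3 measures 2.51 Å (0.39).

Where does the transition state lie? 52% of the stretch of the path in which the bonds change lies before the transition state. And in terms of bond progress, judged by how far the bond changes have come at the transition state, 51% on average (under 40% early, over 60% late), the transition state is central; the per cent of the stretch says where it lies on the way, which is another measure.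

How high is that saddle point? The calculation finds a barrier that comes to 19.0 kcal/mol in electronic energy above the minimum at the reactant end of the path at B3LYP-D3(BJ)/def2-SVP in the gas phase. Right beside it stands a barrier that comes to 30.5 kcal/mol in electronic energy above the minimum at the reactant end of the path at ωB97M-V/def2-TZVP//B3LYP-D3(BJ)/def2-SVP in the gas phase.

What about the two bonds at H6: do they change one after the other, or together? Along the path H6-C6 and H6-O7 change together. At the transition state, H6-C6 and H6-O7 are about equally far along. For the whole set of bonds, along the path the bonds change in one stage.

And how far along the stretch does C8-S3 get to its midpoint? C8-S3 has made half of its change by 50% of the stretch of the path in which the bonds change.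

Look again at H6, now beside O7, and at S3. 98% of the way along the stretch of the path in which the bonds change, the electronic energy at B3LYP-D3(BJ)/def2-SVP in the gas phase lies 5.4 kcal/mol above the minimum at the reactant end of the path; H6-O7 measures 0.99 Å (bond order 0.78), H6-C6 measures 1.87 Å (0.08), C8-S3 measures 2.88 Å (0.06). At 98% of that stretch the path is not yet at its end: the energy there lies 5.1 kcal/mol above the minimum at the product end of the path. The step has a 0.3 kcal/mol reaction energy in electronic energy between the minima at the two ends of the path at B3LYP-D3(BJ)/def2-SVP in the gas phase. The def2-SVP basis is too small for the bonds of oxidised sulfur. B3LYP-D3(BJ)/def2-SVP puts this step's reaction energy too low: on the same geometries ωB97M-V/def2-TZVP gives +7.9 kcal/mol.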